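`CC(=O)N(C)c1cc[c:5]([N+:1]#[C-:9])cc1`

Read off the drawing first. C5 is a ring carbon and carries the isocyanide group through N1, with C9 as the terminal carbon. N1 bears the formal plus charge and C9 the formal minus. The ring position para to C5 holds a nitrogen with a methyl group and an acetyl group on it, and neither group touches the reacting atoms.

As drawn: `CC(=O)N(C)c1cc[c:5]([N+:1]#[C-:9])cc1>>CC(=O)N(C)c1cc[c:5]([C:9]#[N:1])cc1`.

C5-C9 forms and C5-N1 breaks, in the same step.

The step drawn here, read from left to right, is a rearrangement of an isocyanide to a nitrile.

The forecaster pictured C5 bridging the N1-C9 unit at the saddle point. It reasoned that the para nitrogen should give C5 some help through the ring, and it thought the acetyl group should weaken that help. It expected the barrier to depend mainly on the bridged arrangement, with the para group moving it only slightly. The forecaster expected the step to run downhill because the nitrile should avoid the charge separation of the isocyanide. It expected the aryl group to change that only marginally.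

Now the numbers, with the convention fixed once. Unless something else is named, an energy here is an electronic energy at ωB97M-V/def2-TZVP on geometries from B3LYP-D3(BJ)/def2-SVP in the gas phase, and a barrier is counted from the reactant at its lowest located minimum.

Start with the bare climb: the calculation finds a barrier in electronic energy above the reactant at its lowest located minimum at ωB97M-V/def2-TZVP//B3LYP-D3(BJ)/def2-SVP in the gas phase that comes to 37.1 kcal/mol.

The blind forecast of 38.0 kcal/mol for the barrier in electronic energy above the reactant at its lowest located minimum at ωB97M-V/def2-TZVP//B3LYP-D3(BJ)/def2-SVP in the gas phase came out 0.9 kcal/mol too high, which counts as a hit.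

Zero-point energy is the vibrational energy a molecule keeps even in its lowest vibrational state, and each structure has its own amount.

With that term included, the step shows a barrier in electronic energy with zero-point energy above the reactant at its lowest located minimum at ωB97M-V/def2-TZVP//B3LYP-D3(BJ)/def2-SVP in the gas phase that comes to 35.6 kcal/mol. Next comes a barrier in enthalpy above the reactant at its lowest located minimum at ωB97M-V/def2-TZVP//B3LYP-D3(BJ)/def2-SVP in the gas phase that comes to 35.4 kcal/mol. The thermal ladder goes on to a barrier in free energy (harmonic, 1 atm) above the reactant at its lowest located minimum at ωB97M-V/def2-TZVP//B3LYP-D3(BJ)/def2-SVP in the gas phase that comes to 36.0 kcal/mol. Switching the standard state gives a barrier in free energy (harmonic, 1 M) above the reactant at its lowest located minimum at ωB97M-V/def2-TZVP//B3LYP-D3(BJ)/def2-SVP in the gas phase that comes to 36.0 kcal/mol. The low modes get their own treatment in a barrier in free energy (low modes after Grimme, 1 atm) above the reactant at its lowest located minimum at ωB97M-V/def2-TZVP//B3LYP-D3(BJ)/def2-SVP in the gas phase that comes to 35.8 kcal/mol, and the last rung is a barrier in free energy (low modes after Grimme, 1 M) above the reactant at its lowest located minimum at ωB97M-V/def2-TZVP//B3LYP-D3(BJ)/def2-SVP in the gas phase that comes to 35.8 kcal/mol.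

Now hold the geometries fixed and swap the method.

On the geometries optimised at B3LYP-D3(BJ)/def2-SVP, the saddle point's and those of the minima on both sides, the barrier in electronic energy above the reactant at its lowest located minimum in the gas phase comes to 41.8 kcal/mol at B3LYP-D3(BJ)/def2-SVP, 39.0 kcal/mol at B3LYP-D3(BJ)/def2-TZVP, 38.3 kcal/mol at M06-2X/6-31G(d), 38.2 kcal/mol at ωB97X-D/6-311+G(d,p) and 37.1 kcal/mol at ωB97M-V/def2-TZVP.

Taking the changes one at a time, in electronic energy in the gas phase, the change from B3LYP-D3(BJ)/def2-SVP to B3LYP-D3(BJ)/def2-TZVP//B3LYP-D3(BJ)/def2-SVP lowers the barrier, counted from the reactant at its lowest located minimum, by 2.7 kcal/mol. Next, in electronic energy in the gas phase, the change from B3LYP-D3(BJ)/def2-SVP to M06-2X/6-31G(d)//B3LYP-D3(BJ)/def2-SVP lowers the barrier, counted from the reactant at its lowest located minimum, by 3.5 kcal/mol. Also, in electronic energy in the gas phase, the change from B3LYP-D3(BJ)/def2-SVP to ωB97X-D/6-311+G(d,p)//B3LYP-D3(BJ)/def2-SVP lowers the barrier, counted from the reactant at its lowest located minimum, by 3.5 kcal/mol.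

Solvent comes last, with two continuum models for each of two solvents.

For the first solvent, going from the gas phase to a conductor-like polarizable continuum model of acetonitrile at B3LYP-D3(BJ)/def2-SVP, in electronic energy, moves the barrier, counted from the reactant at its lowest located minimum, by 0.4 kcal/mol, which counts as about the same, and going from the gas phase to the SMD (solvation model based on density) continuum model of acetonitrile at B3LYP-D3(BJ)/def2-SVP, in electronic energy, moves the barrier, counted from the reactant at its lowest located minimum, by 0.5 kcal/mol, which counts as about the same. For the second, going from the gas phase to a conductor-like polarizable continuum model of toluene at B3LYP-D3(BJ)/def2-SVP, in electronic energy, moves the barrier, counted from the reactant at its lowest located minimum, by 0.2 kcal/mol, which counts as about the same, and going from the gas phase to the SMD (solvation model based on density) continuum model of toluene at B3LYP-D3(BJ)/def2-SVP, in electronic energy, moves the barrier, counted from the reactant at its lowest located minimum, by 0.3 kcal/mol, which counts as about the same.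

Where the step leads: the nitrile end of the path comes with a -19.9 kcal/mol reaction energy in electronic energy between the minima at the two ends of the path at ωB97M-V/def2-TZVP//B3LYP-D3(BJ)/def2-SVP in the gas phase. The geometry calculation itself has a -19.5 kcal/mol reaction energy in electronic energy between the minima at the two ends of the path at B3LYP-D3(BJ)/def2-SVP in the gas phase. Beside these stands a -19.9 kcal/mol reaction energy in electronic energy between the separate, relaxed molecules of the two sides at ωB97M-V/def2-TZVP//B3LYP-D3(BJ)/def2-SVP in the gas phase.

The blind forecast of -23.0 kcal/mol for the reaction energy in electronic energy between the separate, relaxed molecules of the two sides at ωB97M-V/def2-TZVP//B3LYP-D3(BJ)/def2-SVP in the gas phase came out 3.1 kcal/mol too low.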